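`CC(C)(C)O[C:1]([O:7][CH2:9][CH:3]=[CH2:2])=[CH2:6]`

Two bonds carry this rearrangement: C6-C2 forms and O7-C9 breaks. The starting material is `CC(C)(C)O[C:1]([O:7][CH2:9][CH:3]=[CH2:2])=[CH2:6]`, a ketene acetal in which C1 holds a tert-butoxy group, the methylene C6 and the oxygen O7. From O7 hangs an allyl chain running through C9 and C3 to the terminal methylene C2. The product is `CC(C)(C)O[C:1](=[O:7])[CH2:6][CH2:2][CH:3]=[CH2:9]`, a tert-butyl ester with a terminal alkene at the other end of the chain.

The remaining changes can be read off the two drawings. C1-O7 rises to a double bond and becomes the ester carbonyl. C9-C3 rises to a double bond, giving the new terminal alkene. C6-C1 drops to a single bond. C3-C2 drops to a single bond. The six reacting atoms C1, C6, C2, C3, C9 and O7 close a ring of six atoms at the transition state, and the optimised structure has it as a boat.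

That leaves several questions for a chemist who wants to know what the molecule does on the way. Where on the path does the transition state lie? How long are the two key bonds there? Does the carbon-oxygen bond go at the same moment as the carbon-carbon bond arrives, or does one move ahead of the other? And how high is the climb?

Two conventions need stating. For everything said on how strong a bond is, bond orders are Wiberg bond orders in the IAO basis. For the heights, energies are given in electronic energy at B3LYP-D3(BJ)/def2-SVP in the gas phase, unless something else is named, and a barrier is counted from the minimum at the reactant end of the path.

Now walk the path from the reactant end and stop at the top of the hill, watching the gap between the two methylene carbons and the link from oxygen to the allyl chain. As for the location, the transition state lies at 37% of the stretch of the path in which the bonds change. At that place the molecule looks like this: 37% into the stretch of the path in which the bonds change, the electronic energy at B3LYP-D3(BJ)/def2-SVP in the gas phase stands at 21.6 kcal/mol above the minimum at the reactant end of the path; C6-C2 is 2.53 Å long (bond order 0.24), O7-C9 is 1.88 Å long (0.47).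

The climb itself comes out as a 21.6 kcal/mol barrier in electronic energy above the minimum at the reactant end of the path at B3LYP-D3(BJ)/def2-SVP in the gas phase. A single-point energy on the same geometry yields a 26.6 kcal/mol barrier in electronic energy above the minimum at the reactant end of the path at ωB97M-V/def2-TZVP//B3LYP-D3(BJ)/def2-SVP in the gas phase.

What about the sequence of the two events? The computed bond orders settle it: along the path O7-C9 changes before C6-C2.

The next thing to look at is the far side of the hill, close to the product end, where the question is how the new carbon-carbon link and the old oxygen-to-allyl contact stand once the ester carbonyl is in place. In the calculation, 98% into the stretch of the path in which the bonds change, the electronic energy at B3LYP-D3(BJ)/def2-SVP in the gas phase stands at 17.6 kcal/mol below the minimum at the reactant end of the path; C6-C2 is 1.71 Å long (bond order 0.91), O7-C9 is 2.43 Å long (0.03).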